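`[Cl:7][C:4][Cl:8].C[C:9]#[C:6]C(F)F`

Two bonds have to be made, C4-C9 and C4-C6, each running from the carbene carbon C4 of `[Cl:7][C:4][Cl:8]` to one end of the triple bond of `C[C:9]#[C:6]C(F)F`. None of the drawn bonds breaks, and C9-C6 drops to a double bond. C4 carries Cl7 and Cl8 on both sides of the arrow, C9 bears a methyl group and C6 bears a difluoromethyl group. The product `CC1=C(C(F)F)C1(Cl)Cl` holds a three-membered ring. The step drawn here, read from left to right, is an addition of a singlet carbene to an alkyne (a cyclopropene forms).

The saddle point and the minima on both sides were optimised at B3LYP-D3(BJ)/def2-SVP, and every other level named here is a single point on those geometries. How high is the barrier at that level? How far does the number differ at the other levels, and what does the dispersion term do to it? What is the energy of the whole step at each level? Energies are given in electronic energy at B3LYP-D3(BJ)/def2-SVP in the gas phase, unless something else is named, and a barrier is counted from the complex of the two partners.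

The shifts come first, level by level. For the opening single point, in electronic energy in the gas phase, the change from B3LYP-D3(BJ)/def2-SVP to B3LYP/6-31G(d)//B3LYP-D3(BJ)/def2-SVP moves the barrier, counted from the complex of the two partners, by 0.1 kcal/mol, which counts as about the same. The dispersion term comes next: at B3LYP-D3(BJ)/def2-SVP, in electronic energy, the D3(BJ) dispersion term lowers the barrier, counted from the complex of the two partners, by 1.6 kcal/mol. With the basis set of the opening single point, in electronic energy in the gas phase, the change from B3LYP-D3(BJ)/def2-SVP to M06-2X/6-31G(d)//B3LYP-D3(BJ)/def2-SVP moves the barrier, counted from the complex of the two partners, by 0.2 kcal/mol, which counts as about the same. The remaining two levels share one functional and differ in basis set. For the one with the Pople basis set, in electronic energy in the gas phase, the change from B3LYP-D3(BJ)/def2-SVP to ωB97X-D/6-311+G(d,p)//B3LYP-D3(BJ)/def2-SVP raises the barrier, counted from the complex of the two partners, by 2.6 kcal/mol. For the one with the triple-zeta basis set, in electronic energy in the gas phase, the change from B3LYP-D3(BJ)/def2-SVP to ωB97X-D/def2-TZVP//B3LYP-D3(BJ)/def2-SVP raises the barrier, counted from the complex of the two partners, by 3.4 kcal/mol.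

Now the barriers themselves. Across the six levels, the barrier in electronic energy above the complex of the two partners in the gas phase, always with the saddle point and the minima on both sides as optimised at B3LYP-D3(BJ)/def2-SVP, comes to 2.2 kcal/mol at B3LYP-D3(BJ)/def2-SVP, 2.3 kcal/mol at B3LYP/6-31G(d), 3.8 kcal/mol at B3LYP/def2-SVP, 2.4 kcal/mol at M06-2X/6-31G(d), 4.8 kcal/mol at ωB97X-D/6-311+G(d,p) and 5.6 kcal/mol at ωB97X-D/def2-TZVP.

The same minima also define the energy of the whole step, from the complex of the two partners to the ring product. The level of the geometry assigns the step a reaction energy in electronic energy between the minima at the two ends of the path at B3LYP-D3(BJ)/def2-SVP in the gas phase that comes to -66.0 kcal/mol. The next two single points give a reaction energy in electronic energy between the minima at the two ends of the path at B3LYP/6-31G(d)//B3LYP-D3(BJ)/def2-SVP in the gas phase that comes to -66.3 kcal/mol and a reaction energy in electronic energy between the minima at the two ends of the path at B3LYP/def2-SVP//B3LYP-D3(BJ)/def2-SVP in the gas phase that comes to -65.5 kcal/mol. Then comes a reaction energy in electronic energy between the minima at the two ends of the path at M06-2X/6-31G(d)//B3LYP-D3(BJ)/def2-SVP in the gas phase that comes to -72.6 kcal/mol. The final pair of levels gives a reaction energy in electronic energy between the minima at the two ends of the path at ωB97X-D/6-311+G(d,p)//B3LYP-D3(BJ)/def2-SVP in the gas phase that comes to -67.5 kcal/mol and a reaction energy in electronic energy between the minima at the two ends of the path at ωB97X-D/def2-TZVP//B3LYP-D3(BJ)/def2-SVP in the gas phase that comes to -65.6 kcal/mol.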